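What did the forecaster have? It had the structures and the bonds that change, and it had no number of the calculation. I look at the same drawing: `c1[nH]c2cc[c:1]([O-:4])c(c2c1)[C@@H](N1CCCCC1)c1ccc(cc1)F.[CH3:6][Br:8]>>c1c[c:1]([O:4][CH3:6])c(c2c1[nH]cc2)[C@H](c1ccc(F)cc1)N1CCCCC1.[Br-:8]`. The step is a substitution of halide by an aryloxide. The substrate carries its negative charge on O4, and O4 is bonded to the ring carbon C1. The neighbouring ring carbon bears a carbon with a fluorophenyl group and a piperidine ring. In the bromomethane, C6 carries Br8. O4-C6 forms. C6-Br8 breaks. That is my reading of the drawing, and I commit to it.

Next comes the forecaster's reasoning. The forecaster pictured O4 attacking C6 from the side opposite Br8. It reasoned that charge would spread from the oxygen into the indole ring. That spreading should raise the barrier somewhat. The forecaster reasoned that a bare oxygen anion and a good leaving group would make the step clearly exothermic. The forecaster judged that the ortho substituent should add only a small penalty. It reasoned that the small methyl electrophile could approach from the open side. The forecaster expected a somewhat early transition state for that exothermic step. It reasoned that a delocalized oxygen nucleophile would need fairly close approach. It guessed a barrier, and a transition-state length for each of O4-C6 and C6-Br8.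

Now I open the calculation. OrbMol v2 (a neural network potential) yielded the geometries and energies. Values are gas-phase free energy (Grimme's treatment of low modes, 1 atm and 298 K), counted from the complex of both partners, where nothing else is named. How high is the step? The calculation shows an 11.9 kcal/mol barrier. The blind forecast of 14.0 kcal/mol for the barrier lay 2.1 kcal/mol too high. One initial conformer stands behind the barrier.

I move on to the bonds. Bond orders (Wiberg) and charges were taken from GFN2-xTB. At the transition state I find a bond order of 0.35 for O4-C6 at the saddle and a bond order of 0.56 for C6-Br8. On the ring side I read a bond order of 1.27 for O4-C1.

Distances come next, with the oxygen and the methyl carbon to begin. The product has an O4-C6 distance of 1.43 Å at the path's product end. The saddle point shows an O4-C6 separation of 2.03 Å at the transition state. The forecast of 2.03 Å for O4-C6 came out right to the printed digit.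

One distance remains, the one to the bromine. The reactant has C6-Br8 of length 1.96 Å at the reactant end of the path. At the saddle point I find C6-Br8 measuring 2.35 Å in the transition structure. The forecast of 2.26 Å for C6-Br8 lay 0.09 Å too short. The potential approximates ωB97M-V with def2-TZVPD.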